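Student: Which bonds have to be made and broken, and between which labelled atoms, in `c1ccc(O[C:10]([CH:3]=[C:7]=[O:6])=[O:9])cc1.C=C[CH:8]=[O:1]>>C=C[C@@H:8]1[O:9][C:10](Oc2ccccc2)=[CH:3][C:7](=[O:6])[O:1]1`?

Tutor: Two bonds have to be made, O9-C8 and C7-O1, and no pair of atoms bonded on the left comes apart on the right. The step drawn here, read from left to right, is a [4+2] cycloaddition of an alpha-oxoketene with a carbonyl compound to a 1,3-dioxin-4-one. Take the partners one at a time. In the alpha-oxoketene `[O:6]=[C:7]=[CH:3][C:10](=[O:9])Oc1ccccc1` the reacting stretch runs O9, C10, C3, C7. O9 is the carbonyl oxygen of a phenyl ester and is doubly bonded to C10. C10 also bears the phenoxy group and is singly bonded to C3. C3 carries one hydrogen and is doubly bonded to C7, the ketene carbon, whose second double bond goes to O6. Acrolein `C=C[CH:8]=[O:1]` brings its aldehyde group: C8 bears one hydrogen and a vinyl group and is doubly bonded to O1. The carbon-carbon double bond of that vinyl group is drawn the same on both sides. Now the changes. O9 bonds to the aldehyde carbon C8, and C7 bonds to the aldehyde oxygen O1. C8-O1 drops to a single bond. O9-C10 drops to a single bond, C3-C7 drops to a single bond, and C10-C3 rises to a double bond. The product `C=C[C@H:8]1[O:1][C:7](=[O:6])[CH:3]=[C:10](Oc2ccccc2)[O:9]1` is a six-membered ring holding both new bonds. C8, now a stereocentre, stands between O9 and O1 and keeps its hydrogen and vinyl group; C10 bears the phenoxy group on a ring double bond to C3; C7 bears O6 as a ring carbonyl.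

On geometries from B3LYP-D3(BJ)/def2-SVP throughout: electronic energies in the gas phase, with barriers from the complex of the two partners. Counted from the separated molecules this step's barrier at M06-2X/def2-TZVP is 6.7 kcal/mol: the two first bind to a complex 5.6 kcal/mol below them, and it is from that complex that the climb to the saddle point starts; so the barriers here count from it. The barrier of this step: 12.3 kcal/mol at M06-2X/def2-TZVP; 10.9 kcal/mol at ωB97M-V/def2-TZVP; the move, -1.4 kcal/mol. In its class, 248 steps computed alike, the same change comes to -1.1 kcal/mol in the median and to between -1.5 kcal/mol and -0.7 kcal/mol in eight of ten: this step lies inside that span. Add the class's median to a barrier at M06-2X/def2-TZVP: in eight of ten or more of these steps the sum lay within 0.4 kcal/mol of the barrier at ωB97M-V/def2-TZVP; on a next step of the class allow for as much. For this step too the sum came within the allowance: 11.2 kcal/mol, 0.3 kcal/mol from its barrier at ωB97M-V/def2-TZVP; without the median added the miss is 1.4 kcal/mol; this step is itself among the 248 steps counted.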